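`O=[N+]([O-])/[CH:9]=[CH:3]/[CH:1]=[CH2:7].N#C/[CH:5]=[CH:2]/C#N`

We put one position on the board: C9, the end carbon of the diene. Twelve groups are tried there: nitro, methoxymethyl, methyl, ethylthio, methylsulfonyl, methoxy, methylthio, trifluoromethyl, 2-furyl, acetoxy, chloro and cyclopropyl. Everything else stays fixed: the chain of C9, C3, C1 and C7, and the partner `N#C/[CH:5]=[CH:2]/C#N`, whose carbons C5 and C2 each carry a cyano group. Let us draw one member in full, the nitro diene `C=C/C=C/[N+](=O)[O-]`, with its reaction `O=[N+]([O-])/[CH:9]=[CH:3]/[CH:1]=[CH2:7].N#C/[CH:5]=[CH:2]/C#N>>N#C[C@H:5]1[CH2:7][CH:1]=[CH:3][C@H:9]([N+](=O)[O-])[C@@H:2]1C#N`.

All twelve share the same bond changes. Two bonds form, C7-C5 and C9-C2, and nothing breaks as drawn. C1-C3 rises to a double bond, while C7-C1, C3-C9 and C5-C2 each drop to a single bond. At the transition state the reacting atoms form a ring of six atoms in every member. The drawn product is a ring of six carbons with one double bond, between C3 and C1.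

Where does the group sit relative to all this? It hangs on C9, one of the two atoms of the new bond C9-C2, and C7 at the other end of the diene is a methylene end. The two new bonds therefore differ as drawn: one closes at the carbon with the group, the other at the carbon without it.

Sorting by the atom that joins the group to C9 gives us five columns. Carbon stands there in methyl, methoxymethyl `C=C/C=C/COC`, trifluoromethyl, cyclopropyl and 2-furyl. Oxygen stands there in methoxy and acetoxy. Sulfur stands there in methylthio `C=C/C=C/SC`, ethylthio and methylsulfonyl, and in methylsulfonyl that sulfur also bears two oxygens. Nitrogen stands there in nitro, and chlorine in chloro.

Two questions stay open. How high is the barrier for each group? And which other quantity moves with it from member to member?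

For the energies, the level is ωB97M-V/def2-TZVP//B3LYP-D3(BJ)/def2-SVP in the gas phase and the energies are given in electronic energy, unless something else is named; a barrier is counted from the separated molecules. We take the groups in pairs where we can. The barrier in electronic energy above the separated molecules at ωB97M-V/def2-TZVP//B3LYP-D3(BJ)/def2-SVP in the gas phase for the nitro member, 19.4 kcal/mol, is higher than that for the methoxymethyl member, 12.8 kcal/mol. The series covers a range of 6.6 kcal/mol between the lowest and the highest value of the barrier in electronic energy above the separated molecules at ωB97M-V/def2-TZVP//B3LYP-D3(BJ)/def2-SVP in the gas phase in the series. Moving to the trifluoromethyl group, the barrier in electronic energy above the separated molecules at ωB97M-V/def2-TZVP//B3LYP-D3(BJ)/def2-SVP in the gas phase for the 2-furyl member, 15.3 kcal/mol, is lower than that for the trifluoromethyl member, 18.4 kcal/mol. In the sulfur column we write down an 18.1 kcal/mol barrier in electronic energy above the separated molecules at ωB97M-V/def2-TZVP//B3LYP-D3(BJ)/def2-SVP in the gas phase for the methylsulfonyl member. Sulfur against oxygen, with one methyl on each: the barrier in electronic energy above the separated molecules at ωB97M-V/def2-TZVP//B3LYP-D3(BJ)/def2-SVP in the gas phase for the methoxy member, 14.4 kcal/mol, is higher than that for the methylthio member, 12.9 kcal/mol. The second oxygen group comes in with a 13.9 kcal/mol barrier in electronic energy above the separated molecules at ωB97M-V/def2-TZVP//B3LYP-D3(BJ)/def2-SVP in the gas phase for the acetoxy member. Chlorine and the three-membered ring stand side by side next: the barrier in electronic energy above the separated molecules at ωB97M-V/def2-TZVP//B3LYP-D3(BJ)/def2-SVP in the gas phase for the cyclopropyl member, 13.8 kcal/mol, is lower than that for the chloro member, 16.9 kcal/mol. Carbon against sulfur closes our pairs: the barrier in electronic energy above the separated molecules at ωB97M-V/def2-TZVP//B3LYP-D3(BJ)/def2-SVP in the gas phase for the methyl member, 14.8 kcal/mol, and that for the ethylthio member, 13.8 kcal/mol, are about the same.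

Where along the path do these saddle points stand? For that question, charges are IAO charges and bond orders are Wiberg bond orders in the IAO basis, at B3LYP-D3(BJ)/def2-SVP. With those conventions on the board, the transition state is early in all twelve members.

Which of the two new bonds has come further, the one at the methylene end or the one at the group? Take the methylthio group: C7-C5 has covered 46% of the way to its product bond order at the transition state of the methylthio member, and C9-C2 has covered 29% of the way to its product bond order. Over in the oxygen column, at the transition state of the methoxy member, C7-C5 is further along than C9-C2. Turning to the nitro group, C7-C5 and C9-C2 are about equally far along at the transition state of the nitro member. Back among the sulfur groups, at the transition state of the methylsulfonyl member, C7-C5 and C9-C2 are about equally far along.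

Now the distance at the methylene end, column by column. Through sulfur we read C7-C5 measuring 2.09 Å at the transition state of the methylthio member, C7-C5 measuring 2.09 Å at the transition state of the ethylthio member and C7-C5 measuring 2.24 Å at the transition state of the methylsulfonyl member. Through oxygen and nitrogen we read C7-C5 measuring 2.09 Å at the transition state of the methoxy member, C7-C5 measuring 2.18 Å at the transition state of the acetoxy member and C7-C5 measuring 2.23 Å at the transition state of the nitro member. Three of the carbon groups give C7-C5 measuring 2.24 Å at the transition state of the methyl member, C7-C5 measuring 2.26 Å at the transition state of the methoxymethyl member and C7-C5 measuring 2.25 Å at the transition state of the trifluoromethyl member. The two ring groups and chlorine give C7-C5 measuring 2.20 Å at the transition state of the cyclopropyl member, C7-C5 measuring 2.10 Å at the transition state of the 2-furyl member and C7-C5 measuring 2.22 Å at the transition state of the chloro member.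

Does the C7-C5 distance go along with the barrier here?

Among the twelve members, in twenty-three of the twenty-nine pairs that differ in both, the lower barrier in electronic energy above the separated molecules at ωB97M-V/def2-TZVP//B3LYP-D3(BJ)/def2-SVP in the gas phase goes with the shorter C7-C5 distance at the transition state, in the other six with the longer; in seventeen further pairs the barrier differs though that distance does not.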